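`Clc1ccc([C:9]2(c3ccc(Cl)cc3)[N:2]=[N:5][CH2:7][S:4]2)cc1`

Start with what hangs on the ring. The ring as drawn has five atoms: C9, N2, N5, C7 and S4. C9 carries two para-chlorophenyl groups and is bonded to both N2 and S4. C7 is a bare methylene sitting between S4 and N5, and a double bond ties N2 to N5. The step as drawn is `Clc1ccc([C:9]2(c3ccc(Cl)cc3)[N:2]=[N:5][CH2:7][S:4]2)cc1>>Clc1ccc([C-:9](c2ccc(Cl)cc2)[S+:4]=[CH2:7])cc1.[N:2]#[N:5]`. Reading across the arrow, C7-N5 and N2-C9 break, the two nitrogens leave as a molecule of their own, and C9, S4 and C7 stay joined as an open chain.

The step drawn here, read from left to right, is a loss of dinitrogen from a 2,5-dihydro-1,3,4-thiadiazole to a reactive thiocarbonyl ylide, which goes on to a thiirane in the Barton-Kellogg olefination.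

A chemist looking at this drawing would ask what pays for cutting those two bonds. The forecaster reasoned that the new nitrogen triple bond would pay for much of that cost. It reasoned that the two aryl rings would stabilise the negative end of the ylide at C9. It also reasoned that sulfur would carry the positive charge at the centre. The forecaster concluded that the barrier would sit below that of a similar ring without such help. The forecaster expected the step to run downhill in electronic energy, because a strong triple bond would form and the ylide would keep its conjugation.

How high is the pass, then? To answer with numbers, unless something else is named, an energy here is an electronic energy at ωB97M-V/def2-TZVP on geometries from B3LYP-D3(BJ)/def2-SVP in the gas phase, and a barrier is counted from the reactant at its lowest located minimum. The calculation arrives at a 24.9 kcal/mol barrier in electronic energy above the reactant at its lowest located minimum at ωB97M-V/def2-TZVP//B3LYP-D3(BJ)/def2-SVP in the gas phase. The blind forecast of 27.0 kcal/mol for the barrier in electronic energy above the reactant at its lowest located minimum at ωB97M-V/def2-TZVP//B3LYP-D3(BJ)/def2-SVP in the gas phase lies 2.1 kcal/mol over the calculated value.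

The path also has a starting point of its own, and that count gives a 24.9 kcal/mol barrier in electronic energy above the minimum at the reactant end of the path at ωB97M-V/def2-TZVP//B3LYP-D3(BJ)/def2-SVP in the gas phase.

Next comes the choice of method. Keeping the structures of the saddle point and of the minima on both sides as B3LYP-D3(BJ)/def2-SVP gave them, the barrier in electronic energy above the reactant at its lowest located minimum in the gas phase is 19.4 kcal/mol at B3LYP-D3(BJ)/def2-SVP, 25.9 kcal/mol at M06-2X/6-31G(d), 22.4 kcal/mol at M06-2X/def2-TZVP and 24.9 kcal/mol at ωB97M-V/def2-TZVP. Taken one by one, in electronic energy in the gas phase, the change from B3LYP-D3(BJ)/def2-SVP to M06-2X/6-31G(d)//B3LYP-D3(BJ)/def2-SVP raises the barrier, counted from the reactant at its lowest located minimum, by 6.5 kcal/mol. Next, in electronic energy in the gas phase, the change from B3LYP-D3(BJ)/def2-SVP to M06-2X/def2-TZVP//B3LYP-D3(BJ)/def2-SVP raises the barrier, counted from the reactant at its lowest located minimum, by 3.0 kcal/mol.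

Where does the step lead? The path closes on a -1.9 kcal/mol reaction energy in electronic energy between the minima at the two ends of the path at ωB97M-V/def2-TZVP//B3LYP-D3(BJ)/def2-SVP in the gas phase. The geometry method has a -0.8 kcal/mol reaction energy in electronic energy between the minima at the two ends of the path at B3LYP-D3(BJ)/def2-SVP in the gas phase. The two sides end on a 0.4 kcal/mol reaction energy in electronic energy between the separate, relaxed molecules of the two sides at ωB97M-V/def2-TZVP//B3LYP-D3(BJ)/def2-SVP in the gas phase. The blind forecast of -8.0 kcal/mol for the reaction energy in electronic energy between the separate, relaxed molecules of the two sides at ωB97M-V/def2-TZVP//B3LYP-D3(BJ)/def2-SVP in the gas phase lies 8.4 kcal/mol under the calculated value.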